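The lactone `O=[C:9]1[CH2:5][CH:4]=[CH:7][C@@H:8](c2ccncc2)[O:6]1` is a six-membered ring. Its carbonyl carbon C9 is joined to the ring oxygen O6 and to the methylene carbon C5. O6 leads on to C8, which bears the pyridine ring and is joined to C7. The C4-C7 double bond completes the ring between C5 and C8.

The step as drawn is `O=[C:9]1[CH2:5][CH:4]=[CH:7][C@@H:8](c2ccncc2)[O:6]1>>O=[C:9]=[O:6].c1cc(/[CH:8]=[CH:7]\[CH:4]=[CH2:5])ccn1`. Two bonds break, C5-C9 and C8-O6. C5-C4 rises to a double bond, C7-C8 rises to a double bond, O6-C9 rises to a double bond, and C4-C7 drops to a single bond. The four carbons C8, C7, C4 and C5 make up a chain in the product, with the pyridine ring still on C8. As drawn, from left to right, this step is a retro-hetero-Diels-Alder loss of carbon dioxide from a 3,6-dihydro-2-pyranone to a diene.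

The forecaster pictured a concerted cyclic departure of carbon dioxide. The forecaster reasoned that conjugation with the pyridine ring at C8 should ease the cleavage of C8-O6 and bring the barrier under that of an unsubstituted lactone. The forecaster expected the two carbon-oxygen double bonds of carbon dioxide and the extended conjugation of the aryl diene to outweigh the lost carbon-oxygen and carbon-carbon single bonds. It concluded that the reaction should release energy.

Two questions now stand: how high the saddle point lies above the lactone, and how the two sides of the reaction compare. Barriers are counted from the reactant at its lowest located minimum; unless something else is named they are given in electronic energy, in the gas phase, at ωB97M-V/def2-TZVP//B3LYP-D3(BJ)/def2-SVP. For the saddle point of this step, the calculation arrives at a barrier of 46.7 kcal/mol in electronic energy above the reactant at its lowest located minimum at ωB97M-V/def2-TZVP//B3LYP-D3(BJ)/def2-SVP in the gas phase. The blind forecast of 38.0 kcal/mol for the barrier in electronic energy above the reactant at its lowest located minimum at ωB97M-V/def2-TZVP//B3LYP-D3(BJ)/def2-SVP in the gas phase lies 8.7 kcal/mol under the calculated value.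

Between the two sides of the step stands a reaction energy in electronic energy between the separate, relaxed molecules of the two sides at ωB97M-V/def2-TZVP//B3LYP-D3(BJ)/def2-SVP in the gas phase that comes to 0.5 kcal/mol. The blind forecast of -10.0 kcal/mol for the reaction energy in electronic energy between the separate, relaxed molecules of the two sides at ωB97M-V/def2-TZVP//B3LYP-D3(BJ)/def2-SVP in the gas phase lies 10.5 kcal/mol under the calculated value.

The barrier also carries a different number under each method applied to one and the same set of structures. On the geometries optimised at B3LYP-D3(BJ)/def2-SVP, the saddle point's and those of the minima on both sides, the barrier in electronic energy above the reactant at its lowest located minimum in the gas phase comes to 38.9 kcal/mol at B3LYP-D3(BJ)/def2-SVP, 37.6 kcal/mol at B3LYP-D3(BJ)/6-31G(d), 46.3 kcal/mol at M06-2X/6-311+G(d,p), 45.0 kcal/mol at ωB97X-D/def2-TZVP and 46.7 kcal/mol at ωB97M-V/def2-TZVP. Each of these can be read as a shift from the method that supplied the geometries. Set against B3LYP-D3(BJ)/def2-SVP, B3LYP-D3(BJ)/6-31G(d)//B3LYP-D3(BJ)/def2-SVP lowers the barrier, counted from the reactant at its lowest located minimum, by 1.3 kcal/mol, both in electronic energy in the gas phase. In the same comparison, set against B3LYP-D3(BJ)/def2-SVP, M06-2X/6-311+G(d,p)//B3LYP-D3(BJ)/def2-SVP raises the barrier, counted from the reactant at its lowest located minimum, by 7.4 kcal/mol, both in electronic energy in the gas phase. Finally, set against B3LYP-D3(BJ)/def2-SVP, ωB97X-D/def2-TZVP//B3LYP-D3(BJ)/def2-SVP raises the barrier, counted from the reactant at its lowest located minimum, by 6.1 kcal/mol, both in electronic energy in the gas phase.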